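`[Pd+:5]<-1<-2(<-[CH:1](C(=O)OC)=[CH2:3]2)(<-[P:4](CC[P:2]1(C(C)C)C(C)C)(C(C)C)C(C)C)[c:6]1cc(-n2c(n(c(C)n2)C(F)F)=O)c(cc1Cl)F`

The organic partner here is an aryl ring bearing a chlorine, a fluorine and a triazolone, bound to palladium through C6, and beside it on the same metal sits methyl acrylate, held through C1 and C3, with the ester on C1. Here is the step: `[Pd+:5]<-1<-2(<-[CH:1](C(=O)OC)=[CH2:3]2)(<-[P:4](CC[P:2]1(C(C)C)C(C)C)(C(C)C)C(C)C)[c:6]1cc(-n2c(n(c(C)n2)C(F)F)=O)c(cc1Cl)F>>[Pd+:5]1<-2<-3(<-[cH]4[c:6]2(c(Cl)cc(c4-n2nc(C)n(C(F)F)c2=O)F)[CH2:3][C@@H:1]1C(=O)OC)<-[P:2](CC[P:4]3(C(C)C)C(C)C)(C(C)C)C(C)C`. The change drawn is an insertion of an alkene into a bond between cationic palladium and an aryl carbon. In the starting complex Pd5 bears bis(diisopropylphosphino)ethane. Energies and geometries were taken from a neural network potential named OrbMol v2. In the drawing C6-C3 forms while Pd5-C3 breaks, Pd5-C6 loosens, Pd5-C1 becomes a sigma bond and C1-C3 drops from a double to a single bond. In the final form, C3 is a methylene between C1 and the ring, and the ester stays on C1. On Pd5, C6 lies opposite P2 at the start and C1 opposite P4 at the end, and no rearranged form was calculated. At the start the alkene already lies near the plane of the other ligands, and the cost of turning it from an upright form is not counted. At the end the ring that moved is held side-on by Pd5, through C6 and a neighbouring carbon, drawn as two arrows.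

The forecaster saw the structures, the type of step, the method and a remark on the start, but no number. The forecaster started from a cationic, square-planar metal, which activated the alkene strongly, and from a phosphorus across the metal that kept the metal-aryl bond fairly labile. It judged that little rotation stood between the alkene and the arrangement needed for insertion, which took a bit off the barrier. It reasoned that the regiochemistry was favourable, with the aryl group going to the unsubstituted end of the alkene and the metal staying on the carbon with the ester, and that this electron-poor alkene accepted the aryl group well while holding only weakly to the metal in its ground state. It also reasoned that the isopropyl groups crowded the plane and pushed toward migration, as insertion relieved some strain, whereas the ortho chlorine hindered the ring from turning and the electron-withdrawing ring migrated somewhat poorly, and it judged that both added a little to the barrier. Taken together, the forecaster settled on a moderate barrier. On the product side, the forecaster weighed a strong new carbon-carbon sigma bond and a metal-alkyl bond against a side-on arene hold weaker than the alkene's, and it expected moderate exothermicity. At the saddle point the forecaster pictured the aryl group bridging C3 and the metal, with the forming bond well advanced and the metal-aryl bond only modestly stretched.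

Now the computed path. In the first minimum C6-C3 is 2.73 Å, at the saddle point 2.02 Å, in the second minimum 1.52 Å. On C6-C3 in the transition structure the forecaster gave 2.00 Å, which is 0.02 Å too short. C1-C3 stands at 1.42 Å at the saddle point, against 1.35 Å in the first minimum and 1.53 Å in the second minimum. Pd5-C6 moves from 2.06 Å in the first minimum to 2.14 Å at the saddle point. For Pd5-C6 in the transition state the guess was 2.12 Å, 0.02 Å too short. Pd5-C3 is 2.37 Å in the first minimum, 2.34 Å in the transition structure and 2.74 Å in the second minimum. Pd5-C1 passes from 2.16 Å in the transition state to 2.10 Å in the second minimum. The chelate stays on the metal throughout, through P2 and P4. Pd5-P2 is 2.36 Å in the first minimum, 2.30 Å at the saddle and 2.24 Å in the second minimum. Pd5-P4 is 2.29 Å in the first minimum, 2.31 Å in the transition structure and 2.37 Å in the second minimum.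

OrbMol v2 approximates ωB97M-V/def2-TZVPD, and a small network trained at this level on similar steps corrected its electronic energies. The system carries one positive charge overall, with no counterion. The scale is gas-phase electronic energy, from the first minimum. The first minimum faces a climb of 7.7 kcal/mol to the saddle point. The barrier belongs to a single initial conformer. On the barrier the forecaster named 14.5 kcal/mol, which is 6.8 kcal/mol too high. Counted from the start, the final form is 17.5 kcal/mol lower. For the end minus the start the forecast was -12.0 kcal/mol, 5.5 kcal/mol too high.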